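The step `C[CH2:9][OH:7].COC(C[C:5](C)=[O:8])OC>>C[CH:9]=[O:7].COC(C[C@H:5](C)[OH:8])OC` makes and breaks four drawn bonds: H9-C5 forms, H7-O8 forms, H9-C9 breaks, O7-H7 breaks. Alongside them, C9-O7 rises to a double bond and C5-O8 drops to a single bond. As drawn, from left to right, this step is an uncatalysed transfer of two hydrogens from an alcohol to a carbonyl group.

What does anyone need to know before quoting a barrier for this one saddle point? Which kind of energy is meant? At which level? How far does the number move from one choice to the next?

The terms come first: what follows is electronic energy at ωB97M-V/def2-TZVP on geometries from B3LYP-D3(BJ)/def2-SVP in the gas phase, with each barrier counted from the separated molecules, wherever nothing else is named. On those terms the saddle point has a barrier that comes to 30.5 kcal/mol above the separated molecules, in electronic energy at ωB97M-V/def2-TZVP//B3LYP-D3(BJ)/def2-SVP in the gas phase.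

Is bare electronic energy enough, though, for atoms that vibrate? Zero-point energy is the vibrational energy that a molecule keeps even in its lowest state. Once it is counted, the step has a barrier that comes to 27.6 kcal/mol above the separated molecules, in electronic energy with zero-point energy at ωB97M-V/def2-TZVP//B3LYP-D3(BJ)/def2-SVP in the gas phase.

Enthalpy is the next thing to ask about, and the calculation places the saddle point at a barrier that comes to 26.8 kcal/mol above the separated molecules, in enthalpy at ωB97M-V/def2-TZVP//B3LYP-D3(BJ)/def2-SVP in the gas phase.

Free energy demands two further choices: how the low modes are treated, and which standard state applies. The harmonic treatment brings a barrier that comes to 39.9 kcal/mol above the separated molecules, in free energy (harmonic, 1 atm) at ωB97M-V/def2-TZVP//B3LYP-D3(BJ)/def2-SVP in the gas phase.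

What becomes of that number under another treatment of the low modes? Here the step has a barrier that comes to 40.6 kcal/mol above the separated molecules, in free energy (low modes after Grimme, 1 atm) at ωB97M-V/def2-TZVP//B3LYP-D3(BJ)/def2-SVP in the gas phase.

The standard state remains to be examined. With the harmonic treatment, the other standard state brings a barrier that comes to 38.0 kcal/mol above the separated molecules, in free energy (harmonic, 1 M) at ωB97M-V/def2-TZVP//B3LYP-D3(BJ)/def2-SVP in the gas phase. With the low modes handled the second way, the step has a barrier that comes to 38.7 kcal/mol above the separated molecules, in free energy (low modes after Grimme, 1 M) at ωB97M-V/def2-TZVP//B3LYP-D3(BJ)/def2-SVP in the gas phase.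

Now the structures stay fixed and only the method of scoring them varies: do they return one barrier or several? Side by side, on the geometries optimised at B3LYP-D3(BJ)/def2-SVP, the saddle point's and those of the minima on both sides, the barrier in electronic energy above the separated molecules in the gas phase comes to 21.6 kcal/mol at B3LYP-D3(BJ)/def2-SVP, 28.1 kcal/mol at M06-2X/6-31G(d), 19.4 kcal/mol at PBE0-D3(BJ)/def2-SVP, 23.6 kcal/mol at PBE0-D3(BJ)/def2-TZVP and 30.5 kcal/mol at ωB97M-V/def2-TZVP.

Each of those numbers can also be read as a shift, and a sceptic wants each one separately. For the first comparison, in electronic energy in the gas phase, the change from B3LYP-D3(BJ)/def2-SVP to M06-2X/6-31G(d)//B3LYP-D3(BJ)/def2-SVP raises the barrier, counted from the separated molecules, by 6.5 kcal/mol. The second comparison is this: in electronic energy in the gas phase, the change from B3LYP-D3(BJ)/def2-SVP to PBE0-D3(BJ)/def2-SVP//B3LYP-D3(BJ)/def2-SVP lowers the barrier, counted from the separated molecules, by 2.2 kcal/mol. The third completes the set: in electronic energy in the gas phase, the change from B3LYP-D3(BJ)/def2-SVP to PBE0-D3(BJ)/def2-TZVP//B3LYP-D3(BJ)/def2-SVP raises the barrier, counted from the separated molecules, by 2.0 kcal/mol.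

Where does the step lead? The calculation finds a reaction energy of 4.3 kcal/mol between the minima at the two ends of the path, in electronic energy at B3LYP-D3(BJ)/def2-SVP in the gas phase. The path ends with a reaction energy of 4.7 kcal/mol between the minima at the two ends of the path, in electronic energy at ωB97M-V/def2-TZVP//B3LYP-D3(BJ)/def2-SVP in the gas phase.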